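Groups on the reacting atoms, read off the drawing `C[Si](C)(C)C[N+:8]([BH-:1](C)C)=[CH2:7]>>C[Si](C)(C)C[N:8]([B:1](C)C)[CH3:7]`: B1 carries two methyl groups and the hydrogen H1, the one hydrogen on boron, and it is bonded to N8 as well, four bonds in all, with a formal negative charge. N8 holds the formal positive charge. Besides B1 it carries a trimethylsilylmethyl group: a methylene carbon stands between N8 and the silicon, and that silicon bears three methyl groups. The remaining partner of N8 is C7, a terminal methylene carbon joined to it by a double bond, with two hydrogens on it and no other group. Reactant and product are each a single molecule, neutral overall, and the whole change happens inside that molecule. H1 moves off boron onto C7: the B1-H1 bond breaks, the H1-C7 bond forms, and C7-N8 drops to a single bond. C7 now ends a methyl group on N8, B1 is bonded to three atoms, and both B1 and N8 are formally neutral.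

The numbers of 37 reactions of our own computing, each, as drawn, a hydride shift from boron to carbon in the Lewis adduct of a borane and an imine, stand together on a card (a summary in numbers, counted over reactions of one class) of this reaction's class; all of them start from the adduct of borane or dimethylborane and an imine of formaldehyde, and have their barrier counted from that adduct, not from the free reactants. All energies here are electronic, at ωB97M-V/def2-TZVP//B3LYP-D3(BJ)/def2-SVP in the gas phase, and a barrier is measured from the minimum at the reactant end of the path. With 25.5 kcal/mol as their median, eight of ten of the card's barriers fall between 22.3 kcal/mol and 27.5 kcal/mol. On its own members, one left out at a time, the card's estimate errs by 1.9 kcal/mol on the mean and stays within two kcal/mol for 68% of them. Estimated from the other members alone, this reaction's barrier is 25.4 kcal/mol. This reaction's calculated barrier is 26.3 kcal/mol. The range of eight in ten of the card's barriers has this one inside it. By 0.9 kcal/mol the estimate is too low: a miss smaller than the card's mean error, 1.9 kcal/mol. At the saddle point, for H1-C7 eight of ten of the card's reactions have 1.89 Å to 2.07 Å, the card estimates 1.96 Å, and the calculation gives 1.89 Å; for B1-H1 eight of ten of the card's reactions have 1.25 Å to 1.27 Å, the card estimates 1.26 Å, and the calculation gives 1.27 Å.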